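`CC(C)c1ccc(-[c:1]2[n:4][n:9][n:7](C)[n:6]2)cc1`

Two bonds have to be broken in this reaction, C1-N4 and N7-N9, and no new connection between atoms has to be made. These are the two ring bonds on either side of N9-N4, which is drawn as the triple bond of dinitrogen, `[N:4]#[N:9]`, once N4 and N9 have left the ring as one molecule. The remaining change of bonding lies at C1-N6, a ring bond in the reactant and a triple bond in the drawn organic product.

The reactant, `CC(C)c1ccc(-c2nnn(C)n2)cc1`, is a tetrazole: a five-membered ring of one carbon atom and four nitrogen atoms, with a benzene ring on the carbon and a methyl group on one of the nitrogens. With its reacting atoms labelled it reads `CC(C)c1ccc(-[c:1]2[n:4][n:9][n:7](C)[n:6]2)cc1`. Going round the ring, C1 is joined to N4, N4 to N9, N9 to N7, N7 to N6, and N6 back to C1. The methyl group stands on N7, and N4, N9 and N6 carry no substituent. The benzene ring stands on C1, and the position opposite C1 on that benzene ring holds an isopropyl group.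

The organic product, `C[N-:7][N+:6]#[C:1]c1ccc(C(C)C)cc1`, is an open chain, a nitrile imine. The benzene ring remains on C1, C1 is joined to N6, and N6 remains joined to N7, which keeps its methyl group. As drawn, N6 bears a positive formal charge and N7 a negative one. The isopropyl group stays in its place on the benzene ring, and the whole change reads `CC(C)c1ccc(-[c:1]2[n:4][n:9][n:7](C)[n:6]2)cc1>>CC(C)c1ccc([C:1]#[N+:6][N-:7]C)cc1.[N:4]#[N:9]`.

A card of this reaction's class is counted over 39 reactions that we have computed ourselves, each with a path that joins its two ends; each is, as drawn, a loss of dinitrogen from a 2,5-disubstituted tetrazole to a nitrile imine; all of them have an acceptor group, an alkyl group or a substituted alkyl group as their varied group; the card was counted without this reaction, of which the same holds. Energies are electronic energies at ωB97M-V/def2-TZVP//B3LYP-D3(BJ)/def2-SVP in the gas phase; a barrier counts from the minimum at the reactant end of the path. On the card the middle eight tenths of the barriers run from 45.7 kcal/mol to 52.9 kcal/mol, around a median of 51.5 kcal/mol: that median is the estimate for this reaction. Tried on its own members, each left out in turn, the median of the others misses the calculated barrier by 2.3 kcal/mol on the mean; 79% of these estimates lie within two kcal/mol. Calculated, this reaction's barrier is 51.6 kcal/mol. This barrier lies inside the span in which eight of ten of the card's barriers lie. At 0.1 kcal/mol too low, the estimate's miss is smaller than the card's mean error of 2.3 kcal/mol. At the saddle point, C1-N4 measures 1.78 Å to 1.83 Å in eight of ten of the card's reactions; the estimate, their median, is 1.81 Å, the calculated length 1.83 Å, 0.02 Å apart; N7-N9 measures 2.13 Å to 2.26 Å in eight of ten of the card's reactions; the estimate, their median, is 2.16 Å, the calculated length 2.14 Å, 0.02 Å apart. As judged by how far its bonds have changed, the saddle point is late.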